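In the imine `CS(=O)(=O)/[N:4]=[CH:7]/C`, a methylsulfonyl group sits on N4, and C7 carries a methyl group and one hydrogen. In the nitrile oxide `[CH:5]#[N+:6][O-:9]`, C5 carries one hydrogen and is triply bonded to N6; N6 bears a formal plus charge, and O9, bonded to N6, bears a formal minus charge. The product is `CS(=O)(=O)[N:4]1[CH:5]=[N:6][O:9][C@@H:7]1C`. As drawn, from left to right, this step is a 1,3-dipolar cycloaddition of a nitrile oxide to an imine.

The two molecules join at both ends of the nitrile oxide. At the carbon end, the new bond C5-N4 forms; at the oxygen end, the new bond O9-C7 forms. The product has a five-membered ring, running N4, C5, N6, O9, C7 and back to N4. No bond breaks as drawn. N4-C7 drops to a single bond, and C5-N6, triple on the left, is a double bond on the right. N4 now has three single bonds, to sulfur, C5 and C7. The formal charges on N6 and O9 are absent from the product. C7 now bears four different groups, hydrogen, methyl, N4 and O9, and the product is drawn as one of its two mirror forms.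

The comparison is of electronic energies in the gas phase; a reaction energy is the difference between the separate, relaxed molecules of the two sides; one set of geometries, optimised at B3LYP-D3(BJ)/def2-SVP, serves both levels. This step's reaction energy is -40.7 kcal/mol at M06-2X/def2-TZVP and -42.5 kcal/mol at ωB97M-V/def2-TZVP, a shift of -1.8 kcal/mol. For this class (74 counted steps), the median shift is -2.8 kcal/mol, with eight of ten between -3.5 kcal/mol and -1.8 kcal/mol; this step is among those counted and lies at the upper end of that span. On a further step of the class, take 2.8 kcal/mol off the value at M06-2X/def2-TZVP, and the result estimates that step's reaction energy at ωB97M-V/def2-TZVP; 1.0 kcal/mol is the margin, as far as that span reaches from the median; what the margin covers is the shift's spread among the counted steps, not the error of either level. Applied to this step, the rule turns -40.7 kcal/mol into -43.5 kcal/mol (less 2.8 kcal/mol); the value computed at ωB97M-V/def2-TZVP is -42.5 kcal/mol; the two values lie 1.0 kcal/mol apart, inside the margin.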